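How far along its path does the saddle point of the step below lie, and does that place go with the step's class?

The answer begins at the reactant end of the path, where every bond still stands as drawn on the left-hand side of `CC(C)C/[CH:2]=[CH:5]\[CH2:6][SiH3:7]>>CC(C)C[C@H:2]([CH:5]=[CH2:6])[SiH3:7]`. As drawn, from left to right, this step is a 1,3-silyl shift of an allylsilane.

The reactant `CC(C)C/[CH:2]=[CH:5]\[CH2:6][SiH3:7]` is an open carbon chain with one double bond, the one between C2 and C5. Silicon, Si7, carries three hydrogens, and its one bond to carbon runs to C6. C6 is a methylene carbon, bonded to Si7 on one side and to C5 on the other. C5 carries one hydrogen and stands in the middle of the three reacting carbons. C2 carries one hydrogen and an isobutyl group, bonded through that group's methylene carbon, and the branching carbon next along carries two methyl groups. Across the double bond as drawn, the isobutyl group and C6 stand cis.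

Now the changes, read from the two sides of the reaction. Si7-C2 forms. Si7-C6 breaks. C6-C5 rises to a double bond. C5-C2 drops to a single bond. The silyl group thus moves from one end of the three carbons C6, C5 and C2 to the other, and C5 carries no silicon on either side. The carbon that receives silicon is the one with the isobutyl group, and the carbon that gives it up bears only hydrogens beside C5.

The product `[CH2:6]=[CH:5][C@H:2]([SiH3:7])CC(C)C` has a terminal methylene, C6, joined by the new double bond to C5, and together these two carbons form a vinyl group on C2. C2 now holds four different groups: hydrogen, the isobutyl group, the silyl group and the vinyl group. It is a stereocentre, with its configuration as drawn. Si7 again sits on a carbon next to a double bond, so the product is itself an allylsilane. The isobutyl group and the three hydrogens on Si7 stay as they were on the left-hand side.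

A bond's progress is the share made of its change in Wiberg bond order from end to end of the path; the energies, electronic, in the gas phase, at B3LYP-D3(BJ)/def2-SVP, count from the minimum at the reactant end of the path. The barrier comes to 51.9 kcal/mol, the reaction energy to +5.3 kcal/mol. The saddle point in numbers: Si7-C2 2.35 Å (bond order 0.25) and Si7-C6 2.35 Å (bond order 0.26). At the saddle point the two forming and breaking bonds have come 50% of their way on the mean; its class, 45 steps computed alike, has a median of 52%, with eight of ten from 50% to 54%: this step lies at the lower edge of that span, within a point of its end. Cut in two at their median reaction energy, +4.2 kcal/mol, these steps part so: the less uphill half has its saddle points at a median of 51%, the other half at 53%: in this class the bonds have come less far at the saddle points of the less uphill steps; this step is of the more uphill half. Three classes, computed alike and ordered by their median reaction energies, each with that median and, behind it, the median of how far the bonds have come at its saddle points: 228 steps of the kind a 1,3-dipolar cycloaddition of a nitrone to an alkyne: -43.2 kcal/mol, 31%; 167 steps of the kind a loss of carbon dioxide from a beta-lactone ([2+2] cycloreversion to an alkene): -14.9 kcal/mol, 59%; this step's own class, 45 steps: +4.2 kcal/mol, 52%. Over the steps of this step's class the bond in Si7-C2's place is the further along at the saddle point in 0 of every 100, the one in Si7-C6's place in 100; in 0 the two are level or no call can be made; in this step Si7-C6 is the further along. On a next step of this step's class allow for 2 points to either side of the class's median: eight of ten or more of its steps lie within that; less far the less uphill that next step is.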